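What are the length of the forming bond at the saddle point and the height of the barrier in the step `C(Oc1ccc(c([c:8]1)C(C)(C)C)OCC(=O)Nc1ccc(O)cc1)[CH:5]=[CH2:7]>>c1(NC(COc2c(C(C)(C)C)[c:8]3c(OC[C@H:5]3[CH2:7])cc2)=O)ccc(cc1)O`?

C8 is the ring carbon that carries the radical. Its neighbours in the ring are the carbon bearing the tert-butyl group and the carbon bearing the allyl ether oxygen. C5 is the inner alkene carbon of the allyl group, and C7 is its terminal methylene. One bond forms, C5-C8, and C7-C5 drops to a single bond, which leaves the radical on C7. Read left to right, the step is a five-membered ring closure by an aryl radical onto an allyl group.

The forecaster reasoned that trading a reactive aryl radical for a new carbon-carbon sigma bond should make the step strongly exothermic and the transition state early. The forecaster expected aryl radicals to add to unactivated alkenes easily and the tether to hold the alkene near the radical lobe. It thought that twisting the allyl group toward the in-plane radical orbital should cost some torsional energy. The forecaster expected the tert-butyl group beside C8 to press against the incoming C5, with only part of that repulsion felt because the transition state should be early. The forecaster expected the forming C5-C8 bond to be long at the saddle point and slightly shortened by the constraint of ring closure.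

For the alkene bond the computation finds C7-C5 of length 1.32 Å at the start of the path. The optimised geometries put C5-C8 at 2.24 Å at the saddle point and C7-C5 at 1.36 Å at the transition state. The forecast of 2.29 Å for C5-C8 proved 0.05 Å too long. Next come C5-C8 at 1.53 Å at the product end and C7-C5 at 1.49 Å in the path's last minimum.

For the energies, the measure is gas-phase electronic energy, from the minimum on the reactant side. A neural network potential named OrbMol v2 yielded both geometries and energies. The climb comes out as a 6.2 kcal/mol barrier. The blind guess of 6.0 kcal/mol for the barrier came out 0.2 kcal/mol too low. The overall balance is a -26.9 kcal/mol reaction energy, between the minima at either end. A single initial conformer lies behind the barrier. The potential mimics ωB97M-V in def2-TZVPD.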